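The substituents that matter in this case can be read directly from the drawing: `CS[c:7]1o[cH:8][cH:3][cH:1]1.FC[CH:5]=[O:6]>>CS[C@@:7]12O[C@@H:8]([CH:3]=[CH:1]1)[O:6][C@@H:5]2CF`. In the furan, C7 carries a methylthio group and stands next to the ring oxygen, while C8, on the other side of that oxygen, carries a hydrogen. In the aldehyde, C5 carries a hydrogen and a fluoromethyl group, and O6 is the carbonyl oxygen bonded to it. As drawn, from left to right, this step is a hetero-Diels-Alder reaction of a diene with a heterodienophile.

Two new bonds link the two partners: C7-C5 forms and C8-O6 forms. Within the carbonyl group, C5-O6 drops to a single bond. In the furan, C7-C1 and C3-C8 drop to single bonds, and C1-C3 rises to a double bond. The ring oxygen stays bonded to both C7 and C8, so the drawn product is a bridged bicycle, with C7 now bearing the methylthio group, the ring oxygen, C1 and C5.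

The saddle point and the minima on both sides were optimised at B3LYP-D3(BJ)/def2-SVP in the gas phase. At that saddle point the reacting atoms form a ring of six atoms, and the transition state is exo. Every other level here is a single point on those geometries. What does each of these levels do to the barrier? And how high is the barrier at each one?

What follows is electronic energy at B3LYP-D3(BJ)/def2-SVP in the gas phase, with each barrier counted from the separated molecules, wherever nothing else is named. Three further levels stand on these geometries, and the first of them brings a different functional and a different basis set. Going from B3LYP-D3(BJ)/def2-SVP to M06-2X/def2-TZVP//B3LYP-D3(BJ)/def2-SVP, in electronic energy in the gas phase, raises the barrier, counted from the separated molecules, by 4.1 kcal/mol. The remaining pair shares one functional and differs in basis set. The first level of that pair comes next: going from B3LYP-D3(BJ)/def2-SVP to ωB97X-D/def2-SVP//B3LYP-D3(BJ)/def2-SVP, in electronic energy in the gas phase, raises the barrier, counted from the separated molecules, by 2.3 kcal/mol. The last level of the pair completes the series: going from B3LYP-D3(BJ)/def2-SVP to ωB97X-D/def2-TZVP//B3LYP-D3(BJ)/def2-SVP, in electronic energy in the gas phase, raises the barrier, counted from the separated molecules, by 7.3 kcal/mol.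

Now for the barriers themselves, in the same order of levels, beginning at the level of the geometry: the barrier in electronic energy above the separated molecules in the gas phase, always with the saddle point and the minima on both sides as optimised at B3LYP-D3(BJ)/def2-SVP, comes to 20.9 kcal/mol at B3LYP-D3(BJ)/def2-SVP, 25.0 kcal/mol at M06-2X/def2-TZVP, 23.2 kcal/mol at ωB97X-D/def2-SVP and 28.2 kcal/mol at ωB97X-D/def2-TZVP.

The two ends of the step can be set against each other in the same order. For the geometry's own level, the calculation places the two sides at a reaction energy of 0.6 kcal/mol at B3LYP-D3(BJ)/def2-SVP in the gas phase, in electronic energy, between the separate, relaxed molecules of the two sides. The first of the single-point levels brings a reaction energy of -0.8 kcal/mol at M06-2X/def2-TZVP//B3LYP-D3(BJ)/def2-SVP in the gas phase, in electronic energy, between the separate, relaxed molecules of the two sides. The pair that shares one functional comes out with a reaction energy of -2.6 kcal/mol at ωB97X-D/def2-SVP//B3LYP-D3(BJ)/def2-SVP in the gas phase, in electronic energy, between the separate, relaxed molecules of the two sides and a reaction energy of 2.9 kcal/mol at ωB97X-D/def2-TZVP//B3LYP-D3(BJ)/def2-SVP in the gas phase, in electronic energy, between the separate, relaxed molecules of the two sides.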